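Notes on this step, for later. On the diene `[CH2:4]=[CH:7]/[CH:9]=[CH:2]/C(F)(F)F`, C2 carries the trifluoromethyl group, and the far end, C4, is a plain methylene end. C9 and C7 are the inner diene carbons, each with one hydrogen. The aldehyde `[O:8]=[CH:6]Cc1cccc(F)c1` has its carbonyl carbon C6 joined to a methylene group, which leads to a benzene ring with fluorine in the meta position. O8 is the carbonyl oxygen. As drawn, the whole step reads `FC(F)(F)/[CH:2]=[CH:9]/[CH:7]=[CH2:4].Fc1cccc(C[CH:6]=[O:8])c1>>Fc1cccc(C[C@H:6]2[C@H:2](C(F)(F)F)[CH:9]=[CH:7][CH2:4][O:8]2)c1`.

As drawn, from left to right, this step is a hetero-Diels-Alder reaction of a diene with a heterodienophile.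

The new bonds are C2-C6 and C4-O8. C9-C7 rises to a double bond. C2-C9 drops to a single bond, C7-C4 drops to a single bond and C6-O8 drops to a single bond. The reacting atoms form a ring of six atoms at the transition state, and this path is the exo one.

The forecaster reasoned that a carbonyl group would make a poor dienophile in an uncatalysed thermal reaction because its carbon-oxygen pi bond should be strong and polarised. The forecaster expected a poor frontier-orbital pairing with a plain diene. The forecaster thought the trifluoromethyl group would pull electron density from the diene and would lower its donor ability. The forecaster concluded that this barrier would be a hard one to cross. For the overall energy, the forecaster reasoned that trading pi bonds for sigma bonds should release energy. The forecaster thought the gain would be smaller than in an all-carbon case because a strong carbonyl pi bond would be spent on a carbon-oxygen sigma bond. The forecaster concluded that the reaction would be moderately downhill.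

So how high is the barrier, and which number should I quote? For the numbers, what follows is electronic energy at ωB97M-V/def2-TZVP on geometries from B3LYP-D3(BJ)/def2-SVP in the gas phase, with each barrier counted from the separated molecules, wherever nothing else is named. The calculation gives a barrier of 24.1 kcal/mol at ωB97M-V/def2-TZVP//B3LYP-D3(BJ)/def2-SVP in the gas phase, in electronic energy, above the separated molecules. The blind forecast of 32.0 kcal/mol for the barrier in electronic energy above the separated molecules at ωB97M-V/def2-TZVP//B3LYP-D3(BJ)/def2-SVP in the gas phase came out 7.9 kcal/mol too high.

Now the kinds of energy, one rung at a time. Zero-point energy is the first rung, with a barrier of 26.4 kcal/mol at ωB97M-V/def2-TZVP//B3LYP-D3(BJ)/def2-SVP in the gas phase, in electronic energy with zero-point energy, above the separated molecules. The enthalpy of activation is the enthalpy of the saddle point minus that of the separated molecules: electronic energy plus zero-point and thermal terms. On that rung the step shows a barrier of 25.3 kcal/mol at ωB97M-V/def2-TZVP//B3LYP-D3(BJ)/def2-SVP in the gas phase, in enthalpy, above the separated molecules. Free energy is the next rung, with a barrier of 41.5 kcal/mol at ωB97M-V/def2-TZVP//B3LYP-D3(BJ)/def2-SVP in the gas phase, in free energy (harmonic, 1 atm), above the separated molecules. The low-mode treatment gives a barrier of 41.9 kcal/mol at ωB97M-V/def2-TZVP//B3LYP-D3(BJ)/def2-SVP in the gas phase, in free energy (low modes after Grimme, 1 atm), above the separated molecules. Switching the standard state gives a barrier of 39.6 kcal/mol at ωB97M-V/def2-TZVP//B3LYP-D3(BJ)/def2-SVP in the gas phase, in free energy (harmonic, 1 M), above the separated molecules. The low-mode version of that number is a barrier of 40.0 kcal/mol at ωB97M-V/def2-TZVP//B3LYP-D3(BJ)/def2-SVP in the gas phase, in free energy (low modes after Grimme, 1 M), above the separated molecules.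

Same geometries, other levels next. On the geometries optimised at B3LYP-D3(BJ)/def2-SVP, the saddle point's and those of the minima on both sides, the barrier in electronic energy above the separated molecules in the gas phase comes to 16.5 kcal/mol at B3LYP-D3(BJ)/def2-SVP, 27.4 kcal/mol at B3LYP/6-31G(d), 24.3 kcal/mol at M06-2X/def2-TZVP and 24.1 kcal/mol at ωB97M-V/def2-TZVP. Taking the shifts one at a time, set against B3LYP-D3(BJ)/def2-SVP, B3LYP/6-31G(d)//B3LYP-D3(BJ)/def2-SVP raises the barrier, counted from the separated molecules, by 10.9 kcal/mol; both barriers are in electronic energy in the gas phase. Likewise, set against B3LYP-D3(BJ)/def2-SVP, M06-2X/def2-TZVP//B3LYP-D3(BJ)/def2-SVP raises the barrier, counted from the separated molecules, by 7.8 kcal/mol; both barriers are in electronic energy in the gas phase.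

The continuum solvents come last. Starting with the polar one, at B3LYP-D3(BJ)/def2-SVP, in electronic energy, a conductor-like polarizable continuum model of acetonitrile in place of the gas phase raises the barrier, counted from the separated molecules, by 2.8 kcal/mol, and at B3LYP-D3(BJ)/def2-SVP, in electronic energy, the SMD (solvation model based on density) continuum model of acetonitrile in place of the gas phase raises the barrier, counted from the separated molecules, by 2.7 kcal/mol. With the other solvent, at B3LYP-D3(BJ)/def2-SVP, in electronic energy, a conductor-like polarizable continuum model of toluene in place of the gas phase raises the barrier, counted from the separated molecules, by 1.5 kcal/mol, and at B3LYP-D3(BJ)/def2-SVP, in electronic energy, the SMD (solvation model based on density) continuum model of toluene in place of the gas phase raises the barrier, counted from the separated molecules, by 2.1 kcal/mol.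

Where does the step lead? The path closes with a reaction energy of -25.2 kcal/mol at ωB97M-V/def2-TZVP//B3LYP-D3(BJ)/def2-SVP in the gas phase, in electronic energy, between the minima at the two ends of the path. The same path also carries a reaction energy of -23.0 kcal/mol at B3LYP-D3(BJ)/def2-SVP in the gas phase, in electronic energy, between the minima at the two ends of the path. The calculation finds a reaction energy of -29.3 kcal/mol at ωB97M-V/def2-TZVP//B3LYP-D3(BJ)/def2-SVP in the gas phase, in electronic energy, between the separate, relaxed molecules of the two sides. The blind forecast of -19.0 kcal/mol for the reaction energy in electronic energy between the separate, relaxed molecules of the two sides at ωB97M-V/def2-TZVP//B3LYP-D3(BJ)/def2-SVP in the gas phase came out 10.3 kcal/mol too high.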